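Note to self, the step as drawn: `CC(=O)OC[C:7]1=[C:5](C)[CH2:6][S@:8](=O)[O:2][CH2:4]1>>CC(=O)OC[C:7]([C:5](C)=[CH2:6])=[CH2:4].O=[S:8]=[O:2]`.

Seeing the sultine ring, the forecaster thought it would fall apart in one motion. The step drawn here, read from left to right, is a retro-hetero-Diels-Alder loss of sulfur dioxide from a sultine to a diene.

Reading the drawing before anything else: the ring runs S8, O2, C4, C7, C5, C6 and back to S8, which makes six ring atoms. C5 and C7 share the ring double bond, C5 carries a methyl group, C7 carries an acetoxymethyl group, and S8 carries one further oxygen outside the ring. Two ring bonds break, C4-O2 and C6-S8. On the drawing, C5-C7 drops to a single bond, while C6-C5, C7-C4 and O2-S8 each rise to a double bond.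

The forecaster reasoned that the two breaking bonds would differ in nature. It thought the carbon-oxygen bond would be short and strong at the start, and it reasoned that the oxygen would still be a good leaving partner because it would become doubly bonded to sulfur. The forecaster expected the carbon-sulfur bond to be long and weak from the outset. It expected that bond to be stretched further in absolute terms at the transition state, and it expected the carbon-oxygen bond to be stretched by a comparable fraction. The carbon-sulfur distance should then be the longer of the two there.

The forecaster judged the sultine to be the less stable adduct, and it reasoned that this and the weak carbon-sulfur bond should help the extrusion. The methyl group and the acetoxymethyl group should each ease the step slightly by stabilizing the forming conjugated system. The forecaster reasoned that a stable small molecule would leave and a conjugated diene would form, and it concluded that the transition state should sit near the middle of the path.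

Now the calculation, beginning with the saddle point. The reacting atoms form a ring of six atoms there, on the exo path. The optimised structure has a single imaginary frequency of 368i cm-1. Along the path the bonds change in one stage.

Bond lengths next, sulfur side to begin with. The computed ring has C6-S8 measuring 1.90 Å at the reactant end of the path. Next comes C6-S8 measuring 2.29 Å at the transition state. The forecast of 2.45 Å for C6-S8 turned out 0.16 Å too long.

Over to the oxygen side, where the ring has C4-O2 measuring 1.45 Å at the reactant end of the path. Next comes C4-O2 measuring 1.98 Å at the transition state. The forecast of 2.05 Å for C4-O2 turned out 0.07 Å too long, which counts as a hit. The guess that C6-S8 would be stretched further in absolute terms did not hold: it stays the longer bond, but C4-O2 has lengthened more.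

The motion at the saddle point deserves a line of its own: C6-S8 makes up 26% of the stretching of the two breaking bonds in the imaginary mode, and C4-O2 makes up 74% of the stretching of the two breaking bonds in the imaginary mode.

The bond orders are of Wiberg's kind, in the IAO basis and the charges are IAO charges, at B3LYP-D3(BJ)/def2-SVP. The bond order of C6-S8 at the transition state, 0.42, and that of C4-O2, 0.39, are about the same. The carbon frame of the ring shows a bond order of 1.38 for C6-C5 at the transition state, a bond order of 1.41 for C7-C4 and a bond order of 1.36 for C5-C7. Within the departing sulfur unit there is a bond order of 1.10 for O2-S8.

On the position of the saddle point, C6-S8 has covered 51% of the way to its product bond order, and C4-O2 has covered 58% of the way to its product bond order. On average the two breaking bonds stand at 55% of their change in bond order. The blind forecast that the transition state would be central holds: this is a central transition state.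

That leaves the energies. What follows is electronic energy at PBE0-D3(BJ)/def2-TZVP on geometries from B3LYP-D3(BJ)/def2-SVP in the gas phase, with each barrier counted from the minimum at the reactant end of the path, wherever nothing else is named. Across the whole step the calculation has a 9.0 kcal/mol reaction energy at PBE0-D3(BJ)/def2-TZVP//B3LYP-D3(BJ)/def2-SVP in the gas phase, in electronic energy, between the minima at the two ends of the path. For the climb to the saddle point it has a 21.3 kcal/mol barrier at PBE0-D3(BJ)/def2-TZVP//B3LYP-D3(BJ)/def2-SVP in the gas phase, in electronic energy, above the minimum at the reactant end of the path. The blind forecast of 25.0 kcal/mol for the barrier in electronic energy above the minimum at the reactant end of the path at PBE0-D3(BJ)/def2-TZVP//B3LYP-D3(BJ)/def2-SVP in the gas phase turned out 3.7 kcal/mol too high. PBE0-D3(BJ)/def2-TZVP puts this step's reaction energy too high: on the same geometries ωB97M-V/def2-TZVP gives +4.5 kcal/mol.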